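`c1ccc([C:8]2=[CH:5][CH:6]=[CH:4][CH2:9][S:1]2)cc1>>c1ccc([C:8](=[S:1])/[CH:5]=[CH:6]\[CH:4]=[CH2:9])cc1`

`COC(=O)[C:8]1=[CH:5][CH:6]=[CH:4][CH2:9][S:1]1>>COC(=O)[C:8](/[CH:5]=[CH:6]\[CH:4]=[CH2:9])=[S:1]`

The pair shown is made of two reactions of a single class: from left to right as drawn, a six-electron ring opening of a 2H-thiopyran, in which the bond from sulfur to the saturated ring carbon breaks, to an open-chain thiocarbonyl compound with a cis middle double bond each time.

The phenyl member and the methoxycarbonyl member share one skeleton: six atoms, S1, C8, C5, C6, C4 and C9, and the same bonds change in each. On the left-hand side these six atoms make a closed ring, with C9 as a methylene between S1 and C4. On the right-hand side they make an open chain, with a thiocarbonyl at one end and a methylene end at the other. S1-C9 breaks, and with it the ring is gone. S1-C8 rises to a double bond, which gives the thiocarbonyl. C9-C4 rises to a double bond, and C6-C5 rises to a double bond. C4-C6 drops to a single bond, and C5-C8 drops to a single bond. The one change from member to member is the group on C8: a phenyl ring in the phenyl member, a methoxycarbonyl group in the methoxycarbonyl member. On the left-hand side this group sits on a ring carbon; on the right-hand side the same atom is the thiocarbonyl carbon. The group therefore sits directly on an atom whose bonds change, and S1, the neighbour of C8, carries the bond that breaks.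

Only the medium changes; the reaction energies stay electronic and at B3LYP-D3(BJ)/def2-SVP; lower means more negative or less positive, and a lower member is named only where the two differ by more than 1.0 kcal/mol; for both members the reaction energy is taken between the reactant and the product, each at its lowest located minimum, right-hand side less left-hand side; structures are not part of the comparison: reactants and products are the gas-phase ones in both media.

In the gas phase the phenyl member shows a reaction energy of 13.9 kcal/mol, the methoxycarbonyl member one of 19.2 kcal/mol: a difference of 5.3 kcal/mol, and the phenyl member lies lower.

In a conductor-like polarizable continuum model of acetonitrile the reaction energy of the phenyl member is 13.4 kcal/mol and that of the methoxycarbonyl member 19.3 kcal/mol; the phenyl member's reaction energy is the lower of the two, by 5.9 kcal/mol.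

Subtracting the phenyl member's reaction energy from the methoxycarbonyl member's gives the energy of a formal exchange: the methoxycarbonyl member's reaction forwards, the phenyl member's backwards.

From the gas phase to the conductor-like model of acetonitrile, -0.5 kcal/mol is the shift of the phenyl member's reaction energy and +0.1 kcal/mol that of the methoxycarbonyl member's; with its sign, the difference is +5.3 kcal/mol before and +5.9 kcal/mol after the change, 0.6 kcal/mol apart.

Within the class (222 counted pairs from 205 reactions), a pair's difference changes by a median of 0.6 kcal/mol, against 1.5 kcal/mol for a reaction energy alone, both as sizes; in eight pairs out of ten the change is 1.3 kcal/mol or less; for the 181 pairs that can be ranked in the gas phase, the ranking in the conductor-like model of acetonitrile is the same in 173, reversed in none and too close to call in 8; this pair was itself counted.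

Looking ahead to the next pair of this class, take the difference in the conductor-like model of acetonitrile to be its value in the gas phase: within 1.3 kcal/mol of that value eight times out of ten; the ranking is kept in 173 of 181 ranked pairs; for a single reaction energy the median shift is 1.5 kcal/mol, two times the difference's 0.6 kcal/mol or more; the counts compare one setting with the other and give no verdict on the continuum model.

This pair: a change of 0.6 kcal/mol in the difference, within the 1.3 kcal/mol that covers eight pairs in ten; the phenyl member stays the lower member, in the gas phase and in the conductor-like model of acetonitrile.

How often such an estimate holds was counted on some computed cases of the class; for further cases it may hold less often.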